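On seeing `O=[C:1]=[N:8]C[CH:2]=[CH2:9]` drawn beside `O=[C:1]1[N:8]2C[CH:2]2[CH2:9]1`, the forecaster thought of a four-atom ring closure inside one molecule. The forecaster pictured the carbon-nitrogen double bond of the isocyanate group adding across the alkene at the end of the allyl chain.

What do the drawn structures require? Two bonds are new. C9-C1 forms and closes a ring of four atoms that holds the carbonyl carbon. C2-N8 forms, and with the single methylene group that already joins these two atoms it closes a ring of three atoms. The two rings share the C2-N8 edge, so the product is a fused bicycle. The reacting atoms C1, N8, C2 and C9 form a ring of four atoms at the transition state.

How high did the forecaster set the barrier? The forecaster argued that adding two double bonds face to face in a single event should be electronically costly. It reasoned that the cumulated isocyanate might ease this somewhat, but that the plain alkene and the short tether would leave few ways to reach a good approach. The forecaster held that the two small fused rings would make the product costly in energy, and that this cost should weigh heaviest in the barrier. It therefore expected a barrier above the usual pericyclic values.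

Where did the forecaster put the saddle point on the path? The forecaster inferred that a step so costly in energy should have a transition state looking like the product. Both new bonds were expected to be quite short there.

Which distances went with that? The forecaster reasoned that the one-carbon tether would hold C2 and N8 close from the start, and that the pair should be compressed into a long forming bond at the saddle point. The forecaster pictured C9 attacking C1 as a nucleophilic alkene end meeting a carbonyl-like carbon. It expected that contact to be the more advanced relative to its starting separation, yet guessed for it the longer distance of the two.

Now the geometry of the calculation. The located saddle point has a single imaginary frequency of 619i cm-1, and it shows C9-C1 at 1.75 Å and C2-N8 at 2.08 Å at the transition state. For reference, the finished bicycle has a C9-C1 distance of 1.54 Å at the product end of the path and a C2-N8 distance of 1.53 Å.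

How far has each bond come? A word on definitions is needed here: the bond orders are of Wiberg's kind, in the IAO basis and the charges are IAO charges, at B3LYP-D3(BJ)/def2-SVP. By that measure, C9-C1 has covered 65% of the way to its product bond order at the transition state, and C2-N8 has covered 33% of the way to its product bond order. For the other two bonds of the four-atom ring, the calculation gives C2-C9 with a bond order of 1.25 and N8-C1 with a bond order of 1.39. As for the course of events, along the path the bonds change in one stage, and along the path C2-N8 lags behind C9-C1. Over both new bonds, on average the two forming bonds stand at 49% of their change in bond order at the transition state.

Then the energies, with their convention: what follows is electronic energy at ωB97M-V/def2-TZVP on geometries from B3LYP-D3(BJ)/def2-SVP in the gas phase wherever nothing else is named, with each barrier counted from the minimum at the reactant end of the path. The calculation gives a barrier of 52.7 kcal/mol in electronic energy above the minimum at the reactant end of the path at ωB97M-V/def2-TZVP//B3LYP-D3(BJ)/def2-SVP in the gas phase. From one minimum to the other it gives a reaction energy of 26.1 kcal/mol in electronic energy between the minima at the two ends of the path at ωB97M-V/def2-TZVP//B3LYP-D3(BJ)/def2-SVP in the gas phase.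

The verdicts can now be taken item by item. On the energy, the blind forecast of 56.0 kcal/mol for the barrier in electronic energy above the minimum at the reactant end of the path at ωB97M-V/def2-TZVP//B3LYP-D3(BJ)/def2-SVP in the gas phase came out 3.3 kcal/mol too high.

On the carbon-carbon contact, the blind forecast of 2.02 Å for C9-C1 at the transition state came out 0.27 Å too long.

On the closure of the three-membered ring, the forecast of 1.92 Å for C2-N8 came out 0.16 Å too short.

On the place of the saddle point along the path, the blind forecast that the transition state would be late does not hold: the saddle point is central.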